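The bonds that change stand in this drawing, `COC(OC)[N+:5](=[CH2:2])[CH-:3]/[CH:9]=[CH:7]\[CH3:1]>>COC(OC)[N:5]([CH3:2])/[CH:3]=[CH:9]\[CH:7]=[CH2:1]`: H1-C2 forms and H1-C1 breaks. The step drawn here, read from left to right, is a [1,6] shift of hydrogen from a methyl group, cis to the dipole on the far carbon of the vinyl group, to the methylene end of a vinyl azomethine ylide, giving an N-methyl-1-aminodiene.

Read the labels with care. H1 starts on C1, the methyl carbon attached to C7, and it must reach C2, the methylene carbon on N5. N5 also carries the dimethoxymethyl group and, as drawn, a positive formal charge, while C3 bears a negative one. The hydrogen is also not the only thing to track: in the drawn product C1-C7 and C9-C3 rise to a double bond, whereas C7-C9 and N5-C2 drop to a single bond.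

What has to be known now is where H1 stands relative to C1 and C2 at the transition state. The ends of the path give the scale: the optimised structures have H1-C1 at 1.12 Å at the reactant end of the path and H1-C2 at 1.10 Å at the product end of the path. For the saddle itself, the calculation finds H1-C2 at 1.58 Å and H1-C1 at 1.25 Å at the transition state.

How far has each bond come? That question needs bond orders, and the charges are IAO charges and the bond orders are of Wiberg's kind, in the IAO basis, at B3LYP-D3(BJ)/def2-SVP. H1-C2 has made 27% of its change in bond order at the transition state, and H1-C1 has made 29% of its change in bond order. At the transition state, H1-C1 and H1-C2 are about equally far along, with a synchronicity of 0.97 at the transition state.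

Has the rest of the chain moved by this point? The transition state has a C1-C7 bond order of 1.26 at the transition state and a C7-C9 bond order of 1.51. Toward N5 stand a C9-C3 bond order of 1.39 and an N5-C2 bond order of 1.23.

Does H1 change its charge on the way? The computed values are a charge of 0.13 e on H1 at the reactant end of the path and a charge of 0.13 e on H1 at the transition state.

Where between reactant and product does this structure lie, and in how many stages does the path run? This is an early transition state, and the path runs in one stage.

Only now comes the question of height, and it needs a convention: unless the sentence names something else, read every energy as electronic energy at ωB97M-V/def2-TZVP on geometries from B3LYP-D3(BJ)/def2-SVP in the gas phase and every barrier as measured from the minimum at the reactant end of the path. The calculation gives a 4.8 kcal/mol barrier at ωB97M-V/def2-TZVP//B3LYP-D3(BJ)/def2-SVP in the gas phase, in electronic energy, above the minimum at the reactant end of the path.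

Where does the step end? It ends with a reaction energy of -30.7 kcal/mol at ωB97M-V/def2-TZVP//B3LYP-D3(BJ)/def2-SVP in the gas phase, in electronic energy, between the minima at the two ends of the path.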